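`COC(=O)[C@H:5]1[CH2:6][C:4](=O)[O:8]1`

Look at what the drawing gives you: an ester group on C5, a methylene group at C6, and a ring carbonyl at C4 with the ring oxygen O8 beside it, in `COC(=O)[C@H:5]1[CH2:6][C:4](=O)[O:8]1>>COC(=O)[CH:5]=[CH2:6].O=[C:4]=[O:8]`. The step drawn here, read from left to right, is a loss of carbon dioxide from a beta-lactone ([2+2] cycloreversion to an alkene).

What is the reactant, then? You are looking at `COC(=O)[C@H:5]1[CH2:6][C:4](=O)[O:8]1`, a four-membered ring of C5, C6, C4 and O8. C4 carries the carbonyl oxygen outside the ring, and O8 links it to C5. C5 bears one hydrogen and the methyl ester group, and it is the one stereocentre in the molecule. C6 bears two hydrogens and stands between C5 and C4. The ester group is therefore joined directly to one carbon of the ring, and its neighbour C6 carries hydrogens alone.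

Which bonds have to change? Look across the ring: C6-C4 and C5-O8 lie opposite each other, and both break. The other two ring bonds stay, and each rises to a double bond: C6-C5 and O8-C4. Does anything else change? The methyl ester group is drawn alike on both sides of the arrow, no hydrogen moves, and no formal charge appears anywhere.

What do you hold at the end? One molecule has become two. In `[CH2:6]=[CH:5]C(=O)OC`, C5 keeps its ester group and its hydrogen and has a new double bond to C6, now a methylene end. In `O=[C:4]=[O:8]`, C4 holds O8 and the former carbonyl oxygen, each by a double bond.

Barriers from the reactant at its lowest located minimum, in electronic energy, in the gas phase, on geometries optimised at B3LYP-D3(BJ)/def2-SVP. The barrier of this step: 46.3 kcal/mol at M06-2X/def2-TZVP; 44.8 kcal/mol at ωB97M-V/def2-TZVP; the move, -1.5 kcal/mol. The 167 steps of its class computed alike show -0.6 kcal/mol in the median for that change, eight of ten between -1.2 kcal/mol and 0.0 kcal/mol: this step lies under the lower end of that span. In eight of ten or more of these steps the class's median, added to the barrier at M06-2X/def2-TZVP, gave the barrier at ωB97M-V/def2-TZVP to within 0.6 kcal/mol: on a next step of the class computed alike allow for that much. For this step the sum did not come within the allowance: 45.7 kcal/mol, 0.9 kcal/mol from its barrier at ωB97M-V/def2-TZVP; without the median added the miss is 1.5 kcal/mol; this step is one of the 167 steps counted.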